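I start with the drawing, `FC(F)(F)[C@@H:8]([CH:7]=[CH2:9])[O:3][C:4]#[N:1]>>FC(F)(F)/[CH:8]=[CH:7]\[CH2:9][N:1]=[C:4]=[O:3]`. C8 carries four things: a hydrogen, the trifluoromethyl group, the vinyl group made of C7 and C9, and the oxygen O3. O3 is tied to C4, and C4 holds a triple bond to N1. That is a cyanate hung on an allylic carbon. C9 is a plain methylene end with nothing else on it.

Now the product, `[O:3]=[C:4]=[N:1][CH2:9]/[CH:7]=[CH:8]\C(F)(F)F`. The nitrogen sits on C9. The oxygen is gone from C8. So N1-C9 forms and O3-C8 breaks. The rest is shuffling of bond order. C4-O3 rises to a double bond. C8-C7 rises to a double bond. N1-C4 drops to a double bond, and C7-C9 drops to a single bond. I count the atoms involved: N1, C4, O3, C8, C7, C9. At the transition state the reacting atoms form a ring of six atoms.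

What would one say without a computer? The forecaster pictured a single cyclic shift, and it expected no intermediate on the way. The forecaster judged the isocyanate to be much more stable than the cyanate, so it expected the transition state to come early. The forecaster reasoned that the trifluoromethyl group on C8 would discourage cationic character there, and it thought this would raise the barrier only slightly. On the sequence, the forecaster argued that the oxygen-carbon bond is weak and polar, so its cleavage should run ahead of the making of the nitrogen-carbon bond.

Now I walk the path. I need conventions before any value. For the energies, the level is B3LYP-D3(BJ)/def2-SVP in the gas phase and the energies are given in electronic energy, unless something else is named; a barrier is counted from the minimum at the reactant end of the path. For the bonds, the bond orders are of Wiberg's kind, in the IAO basis and the charges are IAO charges.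

I look at a point on the reactant side of the top and watch the two distances across the ring. There, 26% into the stretch of the path in which the bonds change, the electronic energy at B3LYP-D3(BJ)/def2-SVP in the gas phase stands at 14.2 kcal/mol above the minimum at the reactant end of the path; N1-C9 is 2.48 Å long (bond order 0.13), O3-C8 is 1.87 Å long (0.48).

Where is the top itself? The calculation finds that the transition state lies at 34% of the stretch of the path in which the bonds change. On its position, the blind forecast that the transition state would be early holds: judged by how far the bond changes have come, the transition state is early.

How high is it? The climb comes out as a barrier of 14.9 kcal/mol in electronic energy above the minimum at the reactant end of the path at B3LYP-D3(BJ)/def2-SVP in the gas phase. A second functional on the same geometry gives a barrier of 19.3 kcal/mol in electronic energy above the minimum at the reactant end of the path at ωB97M-V/def2-TZVP//B3LYP-D3(BJ)/def2-SVP in the gas phase. As to the height, the blind forecast of 24.0 kcal/mol for the barrier in electronic energy above the minimum at the reactant end of the path at B3LYP-D3(BJ)/def2-SVP in the gas phase lies 9.1 kcal/mol over the calculated value.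

Which of the two bonds is ahead at the top? In the optimised saddle point, at the transition state, O3-C8 is further along than N1-C9. I want the midpoints as well. For the breaking bond, O3-C8 is half changed at 30% of the stretch of the path in which the bonds change. For the forming bond, N1-C9 is half changed at 60% of that stretch. The blind forecast that O3-C8 would change before N1-C9 along the path holds: along the path O3-C8 changes before N1-C9.

Next I go past the top, toward the isocyanate. What do the nitrogen end and the oxygen end look like there? At this later point, 74% into the stretch of the path in which the bonds change, the electronic energy at B3LYP-D3(BJ)/def2-SVP in the gas phase stands at 0.5 kcal/mol below the minimum at the reactant end of the path; N1-C9 is 1.83 Å long (bond order 0.66), O3-C8 is 2.39 Å long (0.07).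

One question is left. Does the path pause anywhere between the two ends? Regarding the shape of the path, the blind forecast that the path would run in one stage holds: the path runs in one stage.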